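Notes to self on one step. The forecaster had the structures, the list of bonds that change, the level and the medium. It had no number from the calculation. The step as drawn: `CO[C:2]1=[CH:10][C@@:11]2(C)[CH:6]=[CH:7][C@@H:3]1[C:5](=O)[O:9]2>>CO[c:2]1[cH:3][cH:7][cH:6][c:11](C)[cH:10]1.O=[C:5]=[O:9]`.

As drawn, from left to right, this step is a retro-Diels-Alder loss of carbon dioxide from the bicyclic adduct of a 2-pyrone and an alkyne.

Reading the reactant: a six-membered carbon ring runs C2, C10, C11, C6, C7, C3, with double bonds C2-C10 and C6-C7. C2 carries the methoxy group and C11 carries the methyl group. C3 and C11 are also linked by a two-atom bridge, C5 and O9, and C5 is the carbonyl carbon of the lactone. Two bonds break, C3-C5 and C11-O9. The six ring carbons stay behind as a benzene ring, and C5 leaves with both of its oxygens.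

From those structures the forecaster reasoned that the step should be strongly favourable, since a benzene ring appears and a very stable small molecule leaves. It concluded that the transition state should sit early on the path, with both breaking bonds only moderately stretched. The forecaster expected the two bonds to break out of step, with C11-O9 in the lead. It argued that stretching C11-O9 would build positive character at C11 and toward the methoxy-bearing C2, while negative character would gather on the departing ester end. C3-C5 was thought to get less help from the substituents, so it should stay the shorter of the two at the transition state. The forecaster argued that the methoxy group would lower the barrier by stabilizing this polarized transition state.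

Now the calculation, geometry to begin with. The path opens with C3-C5 at 1.55 Å at the reactant end of the path and C11-O9 at 1.49 Å.

The saddle-point geometry has C3-C5 at 1.70 Å at the transition state; the forecast of 2.02 Å for C3-C5 was 0.32 Å too long.

At the other end of the bridge the optimised structure has C11-O9 at 1.96 Å; the forecast of 2.30 Å for C11-O9 was 0.34 Å too long.

On to the energy. Unless something else is named, barriers are counted from the reactant at its lowest located minimum and given in electronic energy, in the gas phase, at ωB97M-V/def2-TZVP//B3LYP-D3(BJ)/def2-SVP. Across the two sides of the step the calculation places a reaction energy of -39.2 kcal/mol at ωB97M-V/def2-TZVP//B3LYP-D3(BJ)/def2-SVP in the gas phase, in electronic energy, between the separate, relaxed molecules of the two sides. For the climb it has a barrier of 15.2 kcal/mol at ωB97M-V/def2-TZVP//B3LYP-D3(BJ)/def2-SVP in the gas phase, in electronic energy, above the reactant at its lowest located minimum. The blind forecast of 26.0 kcal/mol for the barrier in electronic energy above the reactant at its lowest located minimum at ωB97M-V/def2-TZVP//B3LYP-D3(BJ)/def2-SVP in the gas phase was 10.8 kcal/mol too high.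

What remains is the look of the saddle point. Charges are IAO charges and bond orders are Wiberg bond orders in the IAO basis, at B3LYP-D3(BJ)/def2-SVP. The path runs in one stage. The two bridge bonds stand at a C3-C5 bond order of 0.71 at the transition state and a C11-O9 bond order of 0.42. C3-C5 has covered 21% of the way to its product bond order, and C11-O9 has covered 51% of the way to its product bond order. The two breaking bonds have made 36% of their change in bond order on average. The blind forecast that the transition state would be early holds: the transition state is early.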